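`Fc1ccc([N:5]=[N+:9]=[N-:7])cc1.COC(=O)CC[C:3]#[CH:2]`

A fluorinated aryl ring sits on N5, with the fluorine para to the azide group, and N5 is bonded in turn to N9, the central nitrogen, which carries the formal positive charge. N7 is the terminal nitrogen of the azide group and carries the formal negative charge. The partner is a terminal alkyne: C2 bears one hydrogen, while C3 bears a chain of two methylene groups that ends in a methyl ester group. The step is drawn as `Fc1ccc([N:5]=[N+:9]=[N-:7])cc1.COC(=O)CC[C:3]#[CH:2]>>COC(=O)CC[c:3]1[n:7][n:9][n:5](-c2ccc(F)cc2)[cH:2]1`. The step drawn here, read from left to right, is a 1,3-dipolar cycloaddition of an azide to an alkyne. Two bonds form, N5-C2 and N7-C3. N5, with its aryl ring, ends up joined to C2, the carbon with the hydrogen; N7 ends up joined to C3, the carbon with the chain. The product as drawn holds a five-membered ring of three nitrogens and two carbons. N9 stands between N5 and N7 in it, and no formal charge remains on these atoms. The drawn structures leave two things open: where the transition state lies on the path, and in what order N5-C2 and N7-C3 change.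

Unless something else is named, an energy here is an electronic energy at B3LYP-D3(BJ)/def2-SVP in the gas phase and a barrier is counted from the complex of the two partners. The bond orders are of Wiberg's kind, in the IAO basis. The atom pairs to watch along the path are N5 with C2 and N7 with C3. In the calculation, at 26% of the stretch of the path in which the bonds change, the electronic energy at B3LYP-D3(BJ)/def2-SVP in the gas phase is 21.8 kcal/mol above the complex of the two partners, with N5-C2 at 2.19 Å (bond order 0.25), N7-C3 at 2.22 Å (0.26). Where does the transition state lie? The transition state lies at 30% of the stretch of the path in which the bonds change. The climb to that saddle point comes out as a barrier of 22.0 kcal/mol in electronic energy above the complex of the two partners at B3LYP-D3(BJ)/def2-SVP in the gas phase. Beside it stands a barrier of 25.0 kcal/mol in electronic energy above the complex of the two partners at ωB97M-V/def2-TZVP//B3LYP-D3(BJ)/def2-SVP in the gas phase. How far have N5-C2 and N7-C3 come at the transition state? The two forming bonds have made 23% of their change in bond order at the transition state, on average: by that measure (under 40% early, over 60% late) it is early; where it lies on the way, in per cent of the stretch, is another measure. Do N5-C2 and N7-C3 change together or one after the other? Along the path N5-C2 and N7-C3 change together. N5-C2 reaches half of its change at 52% of the stretch of the path in which the bonds change, and N7-C3 reaches half of its change at 53% of that stretch. Along the path the bonds change in one stage.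

The same two pairs, N5 with C2 and N7 with C3, are the atoms to look at again. At 97% of the stretch of the path in which the bonds change, the electronic energy at B3LYP-D3(BJ)/def2-SVP in the gas phase is 46.6 kcal/mol below the complex of the two partners, with N5-C2 at 1.44 Å (bond order 1.16), N7-C3 at 1.42 Å (1.22). At 97% of that stretch the path is not yet at its end: the energy there lies 17.3 kcal/mol above the minimum at the product end of the path. Over the step as a whole, the calculation finds a reaction energy that comes to -63.9 kcal/mol in electronic energy between the minima at the two ends of the path at B3LYP-D3(BJ)/def2-SVP in the gas phase.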